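Notes to self on this step. Start at the reactant end, with two separate molecules and no bond between them. One is `[CH:4]#[N+:7][O-:3]`: C4 carries a hydrogen and a triple bond to N7, and O3 is bonded to N7. The other is `COC[C:5](C(=O)OC)=[O:9]`: C5 has a double bond to O9, and its other two neighbours are the carbon of the ester group and the methylene carbon of the methoxymethyl arm.

The whole step as drawn is `[CH:4]#[N+:7][O-:3].COC[C:5](C(=O)OC)=[O:9]>>COC[C@:5]1(C(=O)OC)[O:3][N:7]=[CH:4][O:9]1`. As drawn, from left to right, this step is a 1,3-dipolar cycloaddition of a nitrile oxide to a carbonyl group.

Now read the two sides against each other. C4-O9 forms and O3-C5 forms, and these are the two new bonds. O9-C5 drops to a single bond, and C4-N7 drops to a double bond. The product holds a five-membered ring, going round as C5, O3, N7, C4, O9. C5 ends up with four neighbours: O3, O9, the ester carbon and the methylene carbon. C4 keeps its hydrogen and now sits between N7 and O9. The ester group and the methoxymethyl arm stand on C5 on both sides of the arrow and take part in no drawn bond change.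

The drawing gives no energies, so conventions for the path come next. For what comes, unless the sentence names something else, read every energy as electronic energy at B3LYP-D3(BJ)/def2-SVP in the gas phase and every barrier as measured from the complex of the two partners. Likewise, by bond order is meant the Wiberg bond order in the IAO basis. The path has a single stage.

On the path, watch C4 and O9, and O3 and C5. The point at 27% of the stretch of the path in which the bonds change has an electronic energy at B3LYP-D3(BJ)/def2-SVP in the gas phase of 14.0 kcal/mol above the complex of the two partners, with 2.07 Å for C4-O9 (bond order 0.20), 2.25 Å for O3-C5 (0.19).

Where does the transition state lie? The transition state comes at 36% of the stretch of the path in which the bonds change.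

How high does it stand? The climb comes out as a barrier of 15.2 kcal/mol at B3LYP-D3(BJ)/def2-SVP in the gas phase, in electronic energy, above the complex of the two partners. The calculation sets beside it a barrier of 16.7 kcal/mol at ωB97M-V/def2-TZVP//B3LYP-D3(BJ)/def2-SVP in the gas phase, in electronic energy, above the complex of the two partners.

Is it early or late by its bonds? At the transition state the two forming bonds stand, on average, at 29% of their change in bond order; under 40% counts as early and over 60% as late, so it is early; the per cent of the stretch measures something else, the place on the way.

Its shape, in the calculation: the reacting atoms form a ring of five atoms, and it is s-cis, with the non-reacting carbonyl group on C5 having its oxygen on the same side of its bond to C5 as the double bond O9-C5.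

Back to C4 and O9, and to O3 and C5, once more. The point at 96% of the stretch of the path in which the bonds change has an electronic energy at B3LYP-D3(BJ)/def2-SVP in the gas phase of 21.7 kcal/mol below the complex of the two partners, with 1.37 Å for C4-O9 (bond order 1.02), 1.57 Å for O3-C5 (0.84). At 96% of that stretch the path is not yet at its end: the energy there lies 6.5 kcal/mol above the minimum at the product end of the path. The step as a whole has a reaction energy of -28.2 kcal/mol at B3LYP-D3(BJ)/def2-SVP in the gas phase, in electronic energy, between the minima at the two ends of the path. B3LYP-D3(BJ)/def2-SVP puts this step's reaction energy too high: on the same geometries ωB97M-V/def2-TZVP gives -36.4 kcal/mol.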